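`COC(OC)/[CH:6]=[CH:7]/[CH2:5][N+:2](C)(C)[O-:1]`

C6-O1 has to be made and C5-N2 has to be broken in `COC(OC)/[CH:6]=[CH:7]/[CH2:5][N+:2](C)(C)[O-:1]>>COC(OC)[C@@H:6]([CH:7]=[CH2:5])[O:1][N:2](C)C`.

The step drawn here, read from left to right, is a [2,3]-Meisenheimer rearrangement of an allylic amine oxide.

What is the reactant? It is an amine oxide with a formal positive charge on N2 and a formal negative charge on O1. N2 bears two methyl groups and the methylene carbon C5. C5 is joined to C7, and C7 carries a trans double bond to C6.

What sits at the reacting carbons? C5 bears two hydrogens and C7 bears one. C6 bears one hydrogen and a dimethoxymethyl group, an acetal carbon with two methoxy groups on it.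

Which other bonds change? C7-C5 rises to a double bond, and C6-C7 drops to a single bond.

What is new in the product `[CH2:5]=[CH:7][C@@H:6]([O:1][N:2](C)C)C(OC)OC`? It carries no formal charges. The new C6-O1 bond makes C6 a stereocentre, bearing hydrogen, O1, the acetal carbon and C7. C5 is now the terminal methylene of a vinyl group on C6.

Measured from the reactant at its lowest located minimum, the two barriers share one level, B3LYP-D3(BJ)/def2-SVP in the gas phase, which also gave geometries and harmonic frequencies; in this class one molecule passes through the saddle point.

Zero-point energy is what a molecule's vibrations keep at absolute zero; a barrier takes in its change from starting point to saddle point.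

For this step the calculation gives 9.5 kcal/mol in electronic energy and 7.6 kcal/mol with zero-point energy: its correction is -1.9 kcal/mol.

91 steps of the class are counted: their median correction is -1.5 kcal/mol, and four of five run from -1.9 kcal/mol to -0.9 kcal/mol; this step's correction lies at the lower end of that range.

With only the electronic barrier of a further step in hand: take off 1.5 kcal/mol, keep 0.6 kcal/mol as margin; at least four of five counted steps lay inside.

The rule's answer for this step is 8.0 kcal/mol, the calculated barrier 7.6 kcal/mol; they part by 0.4 kcal/mol: inside the margin. B3LYP-D3(BJ)/def2-SVP puts this step's electronic barrier too low: on the same geometries ωB97M-V/def2-TZVP gives 18.8 kcal/mol.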